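Seeing `CC(=O)OC1C=CC=C1` beside `CC(=O)OC1=CC=CC1`, the forecaster thought at once of a hydrogen shift around a cyclopentadiene ring. The drawn structures allow that reading. In the labelled reactant `CC(=O)O[C@H:4]1[CH:9]=[CH:7][CH:2]=[CH:1]1` the atom H4 stands on C4, the one saturated carbon of the five-membered ring, and C4 also carries the oxygen of the acetate group. In the product `CC(=O)O[C:4]1=[CH:9][CH:7]=[CH:2][CH2:1]1` the same hydrogen stands on the neighbouring ring carbon C1. H4-C4 breaks and H4-C1 forms. In the drawing C4-C9 rises to a double bond, and C7-C2 rises to a double bond as well. C9-C7 drops to a single bond, and C2-C1 drops to a single bond too.

From there the forecaster pictured H4 bridging C4 and C1, partly bonded to both. It reasoned that no separation of charge would be needed, so that the barrier should come mainly from stretching the bond to hydrogen and from bending C1 toward the migrating atom. The forecaster thought of the unsubstituted ring as its reference for the height of the climb. The oxygen on C4 was expected to weaken the breaking bond and to polarise the bridging hydrogen somewhat, so the forecaster expected a barrier a little below that reference. The forecaster also reasoned that the ester oxygen would end on an unsaturated carbon conjugated with the diene, so that the step should run downhill. That was expected to leave the breaking bond a little shorter than the forming one at the saddle point. The forecaster judged this asymmetry small against the whole displacement of the hydrogen, and it concluded that the transition state should count as central.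

The calculation can be taken up in the same sequence, geometry before energy. The stationary point located between the two minima carries a single imaginary frequency of 1232i cm-1, and the path has a single stage. Its motion can be divided between the two bonds to hydrogen: of the stretching of the two forming and breaking bonds in the imaginary mode, H4-C1 makes up 54%, and of the stretching of the two forming and breaking bonds in the imaginary mode, H4-C4 makes up 46%.

The forming contact comes out of the optimised structure with H4-C1 measuring 1.34 Å at the transition state, against H4-C1 measuring 1.10 Å at the product end of the path. The blind forecast of 1.48 Å for H4-C1 at the transition state was 0.14 Å too long, which counts as a hit. On the other side of the bridge the calculation finds H4-C4 measuring 1.31 Å, set against H4-C4 measuring 1.11 Å at the reactant end of the path. For this second distance, the blind forecast of 1.42 Å for H4-C4 at the transition state was 0.11 Å too long, which counts as a hit.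

How far the electronic reorganisation has come requires a convention: bond orders are Wiberg bond orders in the IAO basis and charges are IAO charges, at B3LYP-D3(BJ)/def2-SVP. The bridging hydrogen has a bond order of 0.40 for H4-C1 at the transition state and a bond order of 0.43 for H4-C4. Around the ring, the saddle point shows a bond order of 1.32 for C4-C9, a bond order of 1.45 for C7-C2 and a bond order of 1.46 for C9-C7; the remaining ring bond that changes has a bond order of 1.38 for C2-C1. The migrating atom carries 0.16 e on H4 at the reactant end of the path and 0.27 e on H4 at the transition state. Expressed as progress, H4-C1 stands at 44% of its change in bond order, and H4-C4 stands at 52% of its change in bond order. The same analysis yields a synchronicity of 0.91 at the transition state, and on average the two forming and breaking bonds stand at 48% of their change in bond order at the transition state. As to where the saddle point lies along the path, the blind forecast that the transition state would be central holds: the transition state is central.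

The energies remain, and they too need their convention stated: the level is ωB97M-V/def2-TZVP//B3LYP-D3(BJ)/def2-SVP in the gas phase and the energies are given in free energy (low modes after Grimme, 1 M), unless something else is named; a barrier is counted from the minimum at the reactant end of the path. Between reactant and product the calculation gives a -2.9 kcal/mol reaction energy in free energy (low modes after Grimme, 1 M) between the minima at the two ends of the path at ωB97M-V/def2-TZVP//B3LYP-D3(BJ)/def2-SVP in the gas phase. The climb to the bridged structure amounts to a barrier of 24.6 kcal/mol in free energy (low modes after Grimme, 1 M) above the minimum at the reactant end of the path at ωB97M-V/def2-TZVP//B3LYP-D3(BJ)/def2-SVP in the gas phase. On this final item, the blind forecast of 24.0 kcal/mol for the barrier in free energy (low modes after Grimme, 1 M) above the minimum at the reactant end of the path at ωB97M-V/def2-TZVP//B3LYP-D3(BJ)/def2-SVP in the gas phase was 0.6 kcal/mol too low, which counts as a hit.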